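`N#C/[CH:7]=[CH:4]/C(F)(F)F.FC(F)(F)[C:6](=[O:9])[O:2][OH:10]`

Three bonds have to be made in this step and two broken. C7-O10 and C4-O10 form, and H10-O9 forms; O10-H10 breaks, and O10-O2 breaks. The alkene `N#C/[CH:7]=[CH:4]/C(F)(F)F` carries a cyano group on C7 and a trifluoromethyl group on C4. The peroxy acid `FC(F)(F)[C:6](=[O:9])[O:2][OH:10]` holds its outer oxygen O10 between O2 and H10, with the carbonyl oxygen O9 on C6. O10 ends up bonded to both alkene carbons, so a three-membered ring closes in `N#C[C@@H:7]1[C@@H:4](C(F)(F)F)[O:10]1`, and C7-C4 drops to a single bond. H10 passes to O9, and what remains of the peroxy acid is the acid `FC(F)(F)[C:6]([OH:9])=[O:2]`. In that acid the roles of the two oxygens on C6 are exchanged as drawn: O2-C6 rises to a double bond, and C6-O9 drops to a single bond. All of this is written as one step.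

The saddle point and the minima on both sides were optimised at B3LYP-D3(BJ)/def2-SVP in the gas phase; every other level named below is a single point on those structures. How high is the barrier at the geometry's own level, and what does each of the other levels make of it? What does each give for the reaction energy? One convention comes before the energies: unless something else is named, an energy here is an electronic energy at B3LYP-D3(BJ)/def2-SVP in the gas phase, and a barrier is counted from the separated molecules.

For the oxygen transfer, the optimisation level yields a 15.2 kcal/mol barrier in electronic energy above the separated molecules at B3LYP-D3(BJ)/def2-SVP in the gas phase. The two sides of the equation are linked by a reaction energy in electronic energy between the separate, relaxed molecules of the two sides at B3LYP-D3(BJ)/def2-SVP in the gas phase that comes to -46.1 kcal/mol.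

The level closest in name comes next, with a 17.7 kcal/mol barrier in electronic energy above the separated molecules at B3LYP/6-31G(d)//B3LYP-D3(BJ)/def2-SVP in the gas phase. As a shift, set against B3LYP-D3(BJ)/def2-SVP, B3LYP/6-31G(d)//B3LYP-D3(BJ)/def2-SVP raises the barrier, counted from the separated molecules, by 2.5 kcal/mol, both in electronic energy in the gas phase. Its value for products against reactants is a reaction energy in electronic energy between the separate, relaxed molecules of the two sides at B3LYP/6-31G(d)//B3LYP-D3(BJ)/def2-SVP in the gas phase that comes to -43.9 kcal/mol.

Then comes a level that shares its basis set with the optimisation, and the single points there give an 18.5 kcal/mol barrier in electronic energy above the separated molecules at PBE0-D3(BJ)/def2-SVP//B3LYP-D3(BJ)/def2-SVP in the gas phase. Here, set against B3LYP-D3(BJ)/def2-SVP, PBE0-D3(BJ)/def2-SVP//B3LYP-D3(BJ)/def2-SVP raises the barrier, counted from the separated molecules, by 3.3 kcal/mol, both in electronic energy in the gas phase. The accompanying result is a reaction energy in electronic energy between the separate, relaxed molecules of the two sides at PBE0-D3(BJ)/def2-SVP//B3LYP-D3(BJ)/def2-SVP in the gas phase that comes to -51.7 kcal/mol.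

Two levels remain, alike in the first part of their names. One of them has a 29.7 kcal/mol barrier in electronic energy above the separated molecules at M06-2X/6-311+G(d,p)//B3LYP-D3(BJ)/def2-SVP in the gas phase. For this one, set against B3LYP-D3(BJ)/def2-SVP, M06-2X/6-311+G(d,p)//B3LYP-D3(BJ)/def2-SVP raises the barrier, counted from the separated molecules, by 14.5 kcal/mol, both in electronic energy in the gas phase. It also returns a reaction energy in electronic energy between the separate, relaxed molecules of the two sides at M06-2X/6-311+G(d,p)//B3LYP-D3(BJ)/def2-SVP in the gas phase that comes to -53.5 kcal/mol.

The other arrives at a 32.2 kcal/mol barrier in electronic energy above the separated molecules at M06-2X/def2-TZVP//B3LYP-D3(BJ)/def2-SVP in the gas phase. It comes with a reaction energy in electronic energy between the separate, relaxed molecules of the two sides at M06-2X/def2-TZVP//B3LYP-D3(BJ)/def2-SVP in the gas phase that comes to -51.6 kcal/mol. For the barrier, set against B3LYP-D3(BJ)/def2-SVP, M06-2X/def2-TZVP//B3LYP-D3(BJ)/def2-SVP raises the barrier, counted from the separated molecules, by 17.0 kcal/mol, both in electronic energy in the gas phase. Outside that comparison, ωB97M-V/def2-TZVP, which benchmarks usually find more accurate, gives this step a barrier of 29.1 kcal/mol on the same geometries. ωB97M-V/def2-TZVP also gives this step a reaction energy of -48.4 kcal/mol, though there it is not clearly the better level.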